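`N#CC[N:1]=[N+:8]=[N-:9].N#C[C:7]#[CH:3]`

Do N1-C3 and N9-C7 have to be made in `N#CC[N:1]=[N+:8]=[N-:9].N#C[C:7]#[CH:3]>>N#CC[n:1]1[n:8][n:9][c:7](C#N)[cH:3]1`, and what has to be broken?

The step drawn here, read from left to right, is a 1,3-dipolar cycloaddition of an azide to an alkyne.

Yes, N1-C3 and N9-C7 are the two bonds to make, and both are new on the product side. No pair of atoms bonded on the left comes apart on the right. The other changes in the drawing lie in N1-N8, N8-N9 and C3-C7. N8-N9 is a double bond in the azide, with a positive charge on N8 and a negative charge on N9, and in the product both atoms are neutral ring members. C3-C7 is a triple bond in the alkyne, and in the product it is a ring bond.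

On the left stand two molecules. The azide is a chain of three nitrogens, N1, N8 and N9, with a cyanomethyl group on N1. The alkyne carries a cyano group on C7 and a hydrogen on C3. On the right stands one molecule, a triazole, whose ring has five atoms: three nitrogens and two carbons. In that ring N1 is bonded to N8 and C3, and N9 to N8 and C7.

The comparison is of electronic energies in the gas phase; both levels are run on one set of geometries, from B3LYP-D3(BJ)/def2-SVP; reaction energies are differences between the separate, relaxed molecules of the two sides. For this step the calculation gives a reaction energy of -70.0 kcal/mol at M06-2X/def2-TZVP and of -73.4 kcal/mol at ωB97M-V/def2-TZVP, a shift of -3.4 kcal/mol. For this class (427 counted steps), shifts run from -4.5 kcal/mol to -3.1 kcal/mol in eight cases of ten, with a median of -3.5 kcal/mol; among those counted, this step lies inside that span. For a further step in this class, the class's rule gives that step's reaction energy at ωB97M-V/def2-TZVP as the one at M06-2X/def2-TZVP less 3.5 kcal/mol, give or take 1.0 kcal/mol (how far that span reaches from its median); such a margin covers the move from one level to the other and says nothing of the error left at the second. On this step: -70.0 kcal/mol less 3.5 kcal/mol gives -73.5 kcal/mol, where ωB97M-V/def2-TZVP gives -73.4 kcal/mol, 0.1 kcal/mol away, inside the margin.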